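The forecaster thought of a linear dipole the moment it saw this reaction: `[CH:3]#[N+:5][CH2-:6].C1C[CH:1]=[CH:9]O1>>C1C[C@@H:1]2[CH2:6][N:5]=[CH:3][C@@H:9]2O1`. As drawn, from left to right, this step is a 1,3-dipolar cycloaddition of a nitrile ylide to an alkene. Partner A is `[CH:3]#[N+:5][CH2-:6]`, which bears C3, N5 and C6, and partner B is `[CH:1]1=[CH:9]OCC1`, which bears C1 and C9.

Look at the left side with me. C3 carries one hydrogen and a triple bond to N5, N5 bears the formal plus charge, and C6 is a methylene carbon with the formal minus charge. Partner B is a five-membered ring with one oxygen in it. Its double bond joins C1 to C9, and C9 is the carbon bonded to the ring oxygen. On the right you find two five-membered rings sharing one bond. What has to happen to get there? Two bonds form, C3-C9 and C6-C1, while C9-C1 drops to a single bond and C3-N5 drops to a double bond. N5 then stands in the new ring between C3 and C6. You now have everything the forecaster had, so try the reasoning yourself before you read on.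

The forecaster pictured C3 and C6 as the two ends of the dipole. The forecaster reasoned that partner A was a strongly nucleophilic dipole, with its frontier orbital density gathered on C6, a placement that is probably mistaken, as the highest filled orbital of this nitrile ylide is usually held to be largest on C3. It reasoned that partner B was electron-rich as well, and that such a pair was no ideal match. The forecaster expected this mismatch to push the barrier up somewhat. Yet the forecaster judged that partner A was reactive enough to keep the climb from the complex within reach.

What about the two new contacts? The forecaster reasoned that the ring oxygen pushed density onto C1. It thought the main interaction would be the filled orbital of the dipole at C6 with the empty orbital of the double bond. The forecaster mistakenly took that empty orbital to have its largest lobe on C1, away from the oxygen, though in an enol ether that lobe lies on the oxygen-bearing carbon, C9. So the forecaster expected C6-C1 to be the tighter contact at the transition state and C3-C9 to be clearly the looser one. And how far along the path should the saddle point sit? The forecaster reasoned that a reactive dipole should reach it early, with both forming bonds still long.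

Now turn to the calculation, and take the items one at a time, beginning with the height of the climb. The level is ωB97M-V/def2-TZVP//B3LYP-D3(BJ)/def2-SVP in the gas phase, the energies are given in electronic energy and a barrier is counted from the complex of the two partners, unless something else is named. How much does that height lean on the choice of method? Side by side, on the geometries optimised at B3LYP-D3(BJ)/def2-SVP, the saddle point's and those of the minima on both sides, the barrier in electronic energy above the complex of the two partners in the gas phase comes to 12.5 kcal/mol at B3LYP-D3(BJ)/def2-SVP, 13.3 kcal/mol at B3LYP/6-31G(d), 11.1 kcal/mol at PBE0-D3(BJ)/def2-SVP, 14.5 kcal/mol at ωB97X-D/def2-TZVP and 13.2 kcal/mol at ωB97M-V/def2-TZVP. The blind forecast of 11.0 kcal/mol for the barrier in electronic energy above the complex of the two partners at ωB97M-V/def2-TZVP//B3LYP-D3(BJ)/def2-SVP in the gas phase came out 2.2 kcal/mol too low.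

What does it cost to bring the partners into their shapes at the saddle point? The electronic distortion energy of partner A at B3LYP-D3(BJ)/def2-SVP in the gas phase, 12.7 kcal/mol, is larger than that of partner B, 4.9 kcal/mol. Set against that cost, the calculation has an electronic interaction energy of -10.7 kcal/mol between the two distorted partners at the transition state at B3LYP-D3(BJ)/def2-SVP in the gas phase. And the step from end to end? Over the full path comes a -72.2 kcal/mol reaction energy in electronic energy between the minima at the two ends of the path at ωB97M-V/def2-TZVP//B3LYP-D3(BJ)/def2-SVP in the gas phase.

Now look at the saddle point itself: the optimised structure has a single imaginary frequency of 429i cm-1. Take the contact that reaches the oxygen-bearing carbon, where the geometry shows C3-C9 measuring 2.49 Å at the transition state. The forecast of 2.55 Å for C3-C9 came out 0.06 Å too long, which counts as a hit. Next comes the contact at the other carbon of the ring double bond, with C6-C1 measuring 2.40 Å. The forecast of 2.20 Å for C6-C1 came out 0.20 Å too short. For scale, look at where these two contacts finish: the path ends with C3-C9 measuring 1.52 Å at the product end of the path and C6-C1 measuring 1.55 Å. And the motion over the top? Of the stretching of the two forming bonds in the imaginary mode, C6-C1 makes up 60%.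

One definition comes next: by bond order is meant the Wiberg bond order in the IAO basis, by charge the IAO charge, at B3LYP-D3(BJ)/def2-SVP. How far have the two new bonds come at the saddle point? The calculation assigns C3-C9 with a bond order of 0.23 at the transition state and C6-C1 with a bond order of 0.26. Beside them stand C9-C1 with a bond order of 1.57 and N5-C6 with a bond order of 1.45. Do the two new bonds stand level with each other? C6-C1 and C3-C9 are about equally far along at the transition state, with a synchronicity of 0.94 at the transition state. The path runs in one stage. As for the distance covered, the two forming bonds have made 25% of their change in bond order on average at the transition state. The blind forecast that the transition state would be early holds: the transition state is early.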